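The reacting atoms of `C/[N:3]=[N+:1](\C)[N-:2]c1ccccc1F` form a chain of three nitrogens. N3 bears a methyl group and is drawn double-bonded to N1. N1 bears another methyl group and the formal positive charge. N2, at the other end of the chain, bears the formal negative charge and an aryl ring, a phenyl ring with fluorine on the carbon next to the one attached to N2. The other reactant, `Cl[C:8]#[CH:9]`, is a terminal alkyne: C8 bears chlorine, C9 bears hydrogen, and a triple bond joins the two.

The reaction as drawn joins the two ends of the nitrogen chain to the two alkyne carbons: `C/[N:3]=[N+:1](\C)[N-:2]c1ccccc1F.Cl[C:8]#[CH:9]>>C[N:3]1[N:1](C)[N:2](c2ccccc2F)[C:8](Cl)=[CH:9]1`. As drawn, from left to right, this step is a 1,3-dipolar cycloaddition of an azimine to an alkyne.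

Two bonds form, N3-C9 and N2-C8. N1 stays bonded to its methyl group and to both neighbouring nitrogens, and it takes part in neither new bond. N3-N1 drops to a single bond. C9-C8, triple in the alkyne, is drawn double in the product. The drawn product has a five-membered ring, made of the three nitrogens in a row and the two former alkyne carbons. In this ring the chlorine-bearing C8 is bonded to N2, which keeps its aryl ring, and C9, with its hydrogen, is bonded to N3, which keeps its methyl group. Each of the three nitrogens in the product carries three single bonds, and the formal charges of the azimine are gone from the drawing.

The energy profile lies beyond the drawings and belongs to the calculation. The level is B3LYP-D3(BJ)/def2-SVP in the gas phase and the energies are given in electronic energy, unless something else is named; a barrier is counted from the complex of the two partners. By bond order is meant the Wiberg bond order in the IAO basis, by charge the IAO charge.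

Along the path, the atoms to watch are N3 and C9, and N2 and C8. In the calculation, at 4% of the stretch of the path in which the bonds change the electronic energy at B3LYP-D3(BJ)/def2-SVP in the gas phase is 9.2 kcal/mol above the complex of the two partners, with N3-C9 at 2.42 Å (bond order 0.08), N2-C8 at 2.75 Å (0.05).

Where does the transition state lie? The transition state comes at 38% of the stretch of the path in which the bonds change. Judged by how far the bond changes have come, the transition state is early.

How high is the barrier at this point? The saddle point carries a barrier in electronic energy above the complex of the two partners at B3LYP-D3(BJ)/def2-SVP in the gas phase that comes to 16.9 kcal/mol, and right beside it stands a barrier in electronic energy above the complex of the two partners at ωB97M-V/def2-TZVP//B3LYP-D3(BJ)/def2-SVP in the gas phase that comes to 21.2 kcal/mol.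

Then the same atoms, N3, C9, N2 and C8, come into view once more: at 49% of the stretch of the path in which the bonds change the electronic energy at B3LYP-D3(BJ)/def2-SVP in the gas phase is 14.8 kcal/mol above the complex of the two partners, with N3-C9 at 1.89 Å (bond order 0.57), N2-C8 at 2.25 Å (0.36). At 49% of that stretch the path is not yet at its end: the energy there lies 68.1 kcal/mol above the minimum at the product end of the path. The step has a -53.3 kcal/mol reaction energy in electronic energy between the minima at the two ends of the path at B3LYP-D3(BJ)/def2-SVP in the gas phase.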